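Student: When someone quotes "the barrier" for this cycloaddition, which number do they mean?

Tutor: Start with the drawings. In `CC(C)(C)[N+:5](=[CH2:8])[O-:7]` the nitrogen N5 carries a tert-butyl group, the carbon C8 is a bare methylene end, and O7 bears the formal negative charge. In `Br[C:9]#[CH:6]` the carbon C9 carries bromine and C6 carries a hydrogen. The new bonds are C8-C6 and O7-C9, and the product `CC(C)(C)N1CC=C(Br)O1` is a ring of five atoms.

What would one expect from that alone? The forecaster reasoned that the group on nitrogen should push the barrier up somewhat as the ring closes beside it. It reasoned that bromine should polarise the alkyne, which should bring the barrier down somewhat. The forecaster judged bromine to be a weak activator, so it expected a barrier in the usual range for a nitrone and an alkyne. For the reaction energy, the forecaster argued that two sigma bonds should replace pi bonds and release energy. It thought that the strength of the alkyne pi bond given up should temper that release.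

Now to the numbers, and a convention comes with them: unless something else is named, an energy here is an electronic energy at ωB97M-V/def2-TZVP on geometries from B3LYP-D3(BJ)/def2-SVP in the gas phase, and a barrier is counted from the separated molecules. For this saddle point the calculation finds an 11.7 kcal/mol barrier in electronic energy above the separated molecules at ωB97M-V/def2-TZVP//B3LYP-D3(BJ)/def2-SVP in the gas phase. On the height of the climb, the blind forecast of 14.0 kcal/mol for the barrier in electronic energy above the separated molecules at ωB97M-V/def2-TZVP//B3LYP-D3(BJ)/def2-SVP in the gas phase was 2.3 kcal/mol too high. The blind forecast of -33.0 kcal/mol for the reaction energy in electronic energy between the separate, relaxed molecules of the two sides at ωB97M-V/def2-TZVP//B3LYP-D3(BJ)/def2-SVP in the gas phase was 21.6 kcal/mol too high.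

Next, keep the saddle point and change the kind of energy. With zero-point energy included, the result is a 12.7 kcal/mol barrier in electronic energy with zero-point energy above the separated molecules at ωB97M-V/def2-TZVP//B3LYP-D3(BJ)/def2-SVP in the gas phase. The enthalpy version is a 12.1 kcal/mol barrier in enthalpy above the separated molecules at ωB97M-V/def2-TZVP//B3LYP-D3(BJ)/def2-SVP in the gas phase. The free energy of activation is the free energy of the transition state minus that of the reactants, at a stated temperature and standard state. Here it appears as a 23.6 kcal/mol barrier in free energy (harmonic, 1 atm) above the separated molecules at ωB97M-V/def2-TZVP//B3LYP-D3(BJ)/def2-SVP in the gas phase. As a shift, going from electronic energy to free energy (harmonic, 1 atm) at B3LYP-D3(BJ)/def2-SVP in the gas phase raises the barrier, counted from the separated molecules, by 12.0 kcal/mol. Treating the low modes after Grimme yields a 24.2 kcal/mol barrier in free energy (low modes after Grimme, 1 atm) above the separated molecules at ωB97M-V/def2-TZVP//B3LYP-D3(BJ)/def2-SVP in the gas phase. Changing the standard state as well leaves a 22.3 kcal/mol barrier in free energy (low modes after Grimme, 1 M) above the separated molecules at ωB97M-V/def2-TZVP//B3LYP-D3(BJ)/def2-SVP in the gas phase.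

Finally, keep the geometries and change the level of theory: the barrier in electronic energy above the separated molecules in the gas phase, always with the saddle point and the minima on both sides as optimised at B3LYP-D3(BJ)/def2-SVP, comes to 7.3 kcal/mol at B3LYP-D3(BJ)/def2-SVP, 10.9 kcal/mol at B3LYP-D3(BJ)/def2-TZVP, 6.2 kcal/mol at PBE0-D3(BJ)/def2-SVP, 10.2 kcal/mol at ωB97X-D/def2-SVP and 11.7 kcal/mol at ωB97M-V/def2-TZVP.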